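Let us put the step on the board: `O=c1o[cH:3][cH:5][cH:7][c:9]1C(F)(F)F.CN(C)C(=O)[C:4]#[CH:1]>>CN(C)C(=O)[C:4]1=[CH:1][C@H:3]2OC(=O)[C@:9]1(C(F)(F)F)[CH:7]=[CH:5]2`. Two bonds have to be made, C9-C4 and C3-C1, and no bond breaks outright. Look at what each new bond joins. C9 carries the trifluoromethyl group and C4 the dimethylamide group, while C3 is the ring carbon attached to the ring oxygen and C1 is the alkyne end that bears hydrogen. Inside the ring, C7-C5 rises to a double bond, while C9-C7 and C5-C3 each drop to a single bond. The triple bond C4-C1 drops to a double bond. The ester group of the ring stays in place and ends up bridging C3 and C9. The step drawn here, read from left to right, is a Diels-Alder reaction of a 2-pyrone with an alkyne.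

We have one saddle point to talk about, and our questions are plain. How high is it? From where do we count? What happens to the number when we keep the geometries and change the method? The level is ωB97M-V/def2-TZVP//B3LYP-D3(BJ)/def2-SVP in the gas phase and the energies are given in electronic energy, unless something else is named; a barrier is counted from the separated molecules.

The saddle point stands at a 19.6 kcal/mol barrier in electronic energy above the separated molecules at ωB97M-V/def2-TZVP//B3LYP-D3(BJ)/def2-SVP in the gas phase. The two molecules also form a complex, and that minimum is a starting point of its own. From there the climb comes out as a 29.5 kcal/mol barrier in electronic energy above the complex of the two partners at ωB97M-V/def2-TZVP//B3LYP-D3(BJ)/def2-SVP in the gas phase.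

How far apart do the two starting points lie with the method that gave us the geometries? Counted from the complex of the two partners the barrier in electronic energy at B3LYP-D3(BJ)/def2-SVP in the gas phase is 12.7 kcal/mol higher than counted from the separated molecules. Keep basis-set superposition in mind: with a double-zeta basis, partners that sit close use each other's basis functions, so the complex and the saddle point both come out a few kcal/mol too low relative to the separated molecules.

Now for the method. We hold the saddle point and the minima on both sides fixed, and only the energy evaluation changes. The barrier in electronic energy above the separated molecules in the gas phase, always with the saddle point and the minima on both sides as optimised at B3LYP-D3(BJ)/def2-SVP, comes to 13.6 kcal/mol at B3LYP-D3(BJ)/def2-SVP, 15.8 kcal/mol at PBE0-D3(BJ)/def2-TZVP, 20.2 kcal/mol at ωB97X-D/6-311+G(d,p), 17.7 kcal/mol at ωB97X-D/def2-SVP and 19.6 kcal/mol at ωB97M-V/def2-TZVP.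

What does each shift come to against the method of the geometries? Set against B3LYP-D3(BJ)/def2-SVP, PBE0-D3(BJ)/def2-TZVP//B3LYP-D3(BJ)/def2-SVP raises the barrier, counted from the separated molecules, by 2.2 kcal/mol, both in electronic energy in the gas phase. Next on the board, set against B3LYP-D3(BJ)/def2-SVP, ωB97X-D/def2-SVP//B3LYP-D3(BJ)/def2-SVP raises the barrier, counted from the separated molecules, by 4.1 kcal/mol, both in electronic energy in the gas phase. And for the last entry, set against B3LYP-D3(BJ)/def2-SVP, ωB97X-D/6-311+G(d,p)//B3LYP-D3(BJ)/def2-SVP raises the barrier, counted from the separated molecules, by 6.6 kcal/mol, both in electronic energy in the gas phase.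

Where does the step lead? The step has a reaction energy of -24.9 kcal/mol in electronic energy between the minima at the two ends of the path at B3LYP-D3(BJ)/def2-SVP in the gas phase. It also has a reaction energy of -29.8 kcal/mol in electronic energy between the minima at the two ends of the path at ωB97M-V/def2-TZVP//B3LYP-D3(BJ)/def2-SVP in the gas phase.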